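`C[Si](C)(C)C[C:4](=O)[O:3]/[CH:6]=[CH:1]\[CH:2]=[N:9]\C>>C[Si](C)(C)C[C:4](=O)[N:9](C)/[CH:2]=[CH:1]\[CH:6]=[O:3]`

`C/[N:9]=[CH:2]/[CH:1]=[CH:6]\[O:3][C:4](=O)c1cccnc1>>C[N:9](/[CH:2]=[CH:1]\[CH:6]=[O:3])[C:4](=O)c1cccnc1`

Each of the two reactions drawn here, read from left to right, is a 1,5-shift of an acyl group from oxygen to nitrogen.

Both members share one skeleton and one change of bonds. In the (trimethylsilyl)methyl member and the 3-pyridyl member alike, the reactant is an ester with C4 as its carbonyl carbon and O3 as its single-bonded oxygen. O3 is attached to C6, C6 is double-bonded to C1, C1 is attached to C2, and C2 is double-bonded to N9, an imine nitrogen that carries a methyl group. The chain O3, C6, C1, C2, N9 links the oxygen that holds the acyl group to the nitrogen that receives it. In both reactions N9-C4 forms and O3-C4 breaks. Along the chain, C2-C1 rises to a double bond, C6-O3 rises to a double bond, N9-C2 drops to a single bond and C1-C6 drops to a single bond. The one group that is changed sits on C4 itself, an atom that exchanges one bond partner for another. In the (trimethylsilyl)methyl member it is a methylene carbon bearing a silicon atom with three methyl groups; in the 3-pyridyl member it is a pyridine ring, bound through the ring carbon one atom removed from the ring nitrogen. Each product is an amide: N9 carries the methyl group, C4 and C2, and C2 is double-bonded to C1, which is attached to C6, now an aldehyde carbon with O3 as its oxygen.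

For either member a barrier is the height above the reactant at its lowest located minimum; at 1.0 kcal/mol or less a gap counts as too close to call; no structure is optimised anew in the solvent model: the geometries are the gas-phase ones; the numbers compared are electronic energies at B3LYP-D3(BJ)/def2-SVP.

In the gas phase the calculation gives 13.7 kcal/mol for the (trimethylsilyl)methyl member and 12.5 kcal/mol for the 3-pyridyl member; between the two lies a gap of 1.2 kcal/mol, the 3-pyridyl member being the lower.

In a conductor-like polarizable continuum model of acetonitrile, the (trimethylsilyl)methyl member has a barrier of 12.6 kcal/mol and the 3-pyridyl member one of 9.4 kcal/mol; the 3-pyridyl member's is the lower by 3.2 kcal/mol.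

Set against the gas phase, the conductor-like model of acetonitrile moves the (trimethylsilyl)methyl member's barrier by -1.1 kcal/mol and the 3-pyridyl member's by -3.1 kcal/mol: the gap (the 3-pyridyl member's barrier less the (trimethylsilyl)methyl member's) goes from -1.2 kcal/mol to -3.2 kcal/mol and so moves by 2.0 kcal/mol.

With 151 pairs of 137 reactions of this class counted, a single barrier moves by a median of 1.1 kcal/mol, the gap of a pair by a median of 0.7 kcal/mol, signs left aside; eight of ten gaps stay within 1.5 kcal/mol; 92 of the pairs have a gap that is called in the gas phase: in the conductor-like model of acetonitrile the order is kept in 83 of these, turned round in none and too close to call in 9; this pair is among those counted.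

As for a further pair of this class, the gap in the gas phase carries over to the conductor-like model of acetonitrile as it is, within 1.5 kcal/mol in eight cases of ten; a single barrier moves further, though by less than twice as much: 1.1 kcal/mol in the median against 0.7 kcal/mol; none of these numbers says how accurate the continuum model is.

This pair's own move of the gap, 2.0 kcal/mol, lies beyond the 1.5 kcal/mol that covers eight cases of ten; and the order stands: the lower barrier is the 3-pyridyl member's in the gas phase and in the conductor-like model of acetonitrile.

How often such an estimate holds was counted on some computed cases of the class; for further cases it may hold less often.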